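For the step `Clc1ccccc1[N:7]=[N+:6]=[N-:3].O=C1OC[CH:2]=[CH:5]1>>O=C1OC[C@H:2]2[N:3]=[N:6][N:7](c3ccccc3Cl)[C@@H:5]12`, which bonds change, how long are the new bonds at the transition state, what does that transition state look like, and how high is the barrier?

On seeing the structures, the forecaster thought that the azide would add across the ring alkene through one transition state. The forecaster reasoned that C2, the beta carbon of the conjugated ester, would be the electrophilic site of the alkene. It mistook N3, the terminal nitrogen, for the nucleophilic end, which in an azide is the substituted nitrogen, and reasoned from this that N3-C2 should be the more advanced of the forming bonds. The forecaster likewise mistook N7 for the electrophilic end of the dipole, which is in fact N3, and argued that N7 would close onto C5 later. The ortho chlorine was thought to delay bond formation at N7 further. From this one would expect a shorter N3-C2 and a longer N7-C5 at the transition state. Both forming bonds should stand beyond their final lengths yet be clearly engaged, and the step should release energy. The forecaster concluded that the transition state would be central. The forecaster reasoned that bringing two molecules together would cost a great deal of entropy, and that this should weigh on the barrier in free energy.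

Now to the calculation, starting from the structures.

As drawn, from left to right, this step is a 1,3-dipolar cycloaddition of an azide to an alkene.

Partner A is `[N-:3]=[N+:6]=[N:7]c1ccccc1Cl`, which bears N3, N6 and N7, and partner B is `O=C1[CH:5]=[CH:2]CO1`, which bears C2 and C5.

In the drawing, N7 carries the chlorophenyl ring and N3 is the terminal nitrogen of the azide chain. C5 is joined to the carbonyl carbon of the lactone, and C2 is joined to its ring methylene. N7-C5 forms and N3-C2 forms, the C5-C2 double bond drops to a single bond, and the N7-N6 double bond drops to a single bond. The reacting atoms make up a ring of five atoms at the transition state.

The saddle point of this step has a single imaginary frequency of 408i cm-1, and the path has a single stage.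

What are the distances between the reacting atoms? The optimised saddle point has an N3-C2 distance of 2.02 Å at the transition state. The forecast of 2.15 Å for N3-C2 proved 0.13 Å too long, which counts as a hit. The other new bond shows an N7-C5 distance of 2.09 Å. For this distance, the forecast of 2.35 Å for N7-C5 proved 0.26 Å too long. At the close of the path stand an N3-C2 distance of 1.49 Å at the product end of the path and an N7-C5 distance of 1.46 Å.

How far has each bond come at the saddle point? By bond order is meant the Wiberg bond order in the IAO basis, by charge the IAO charge, at B3LYP-D3(BJ)/def2-SVP. The forming bonds carry a bond order of 0.44 for N3-C2 at the transition state and a bond order of 0.35 for N7-C5. Among the bonds already present, the structure has a bond order of 1.42 for C5-C2, a bond order of 1.40 for N7-N6 and a bond order of 2.04 for N3-N6. N3-C2 has covered 45% of the way to its product bond order, and N7-C5 has covered 36% of the way to its product bond order. The two forming bonds have made 40% of their change in bond order on average, with a synchronicity of 0.90 at the transition state. The blind forecast that the transition state would be central holds: this is a central transition state.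

What do the two molecules bring to this encounter? In the calculation the saddle point has a net charge of -0.02 e on partner A at the transition state and a net charge of 0.02 e on partner B at the transition state. The frontier orbitals of the azide are the HOMO of partner A at -6.4 eV at B3LYP-D3(BJ)/def2-SVP and the LUMO of partner A at -1.3 eV at B3LYP-D3(BJ)/def2-SVP. Those of the lactone are the HOMO of partner B at -7.6 eV at B3LYP-D3(BJ)/def2-SVP and the LUMO of partner B at -1.5 eV at B3LYP-D3(BJ)/def2-SVP. For the two possible pairings of these orbitals, the gap from the HOMO of partner B to the LUMO of partner A at B3LYP-D3(BJ)/def2-SVP, 6.3 eV, is larger than the gap from the HOMO of partner A to the LUMO of partner B at B3LYP-D3(BJ)/def2-SVP, 4.9 eV.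

Now the energy of the step. Here the level is ωB97M-V/def2-TZVP//B3LYP-D3(BJ)/def2-SVP in the gas phase, energies are told in free energy (low modes after Grimme, 1 atm) and a barrier is measured from the separated molecules, save where something else is named. The overall balance comes to a reaction energy of -9.4 kcal/mol in free energy (low modes after Grimme, 1 atm) between the separate, relaxed molecules of the two sides at ωB97M-V/def2-TZVP//B3LYP-D3(BJ)/def2-SVP in the gas phase. For the price of bending each molecule into its saddle-point shape, the electronic distortion energy of partner A at B3LYP-D3(BJ)/def2-SVP in the gas phase, 22.7 kcal/mol, is larger than that of partner B, 9.8 kcal/mol. Against that cost stands an electronic interaction energy of -21.3 kcal/mol between the two distorted partners at the transition state at B3LYP-D3(BJ)/def2-SVP in the gas phase. The optimised structures give an 11.3 kcal/mol barrier in electronic energy above the separated molecules at B3LYP-D3(BJ)/def2-SVP in the gas phase.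

The last question is the height of the barrier. One set of structures, the saddle point and the minima on both sides as optimised at B3LYP-D3(BJ)/def2-SVP, gives a barrier in free energy (low modes after Grimme, 1 atm) above the separated molecules in the gas phase of 26.4 kcal/mol at B3LYP-D3(BJ)/def2-SVP, 31.0 kcal/mol at B3LYP-D3(BJ)/def2-TZVP, 29.5 kcal/mol at M06-2X/6-31G(d), 31.8 kcal/mol at ωB97X-D/6-311+G(d,p) and 32.6 kcal/mol at ωB97M-V/def2-TZVP. The blind forecast of 31.0 kcal/mol for the barrier in free energy (low modes after Grimme, 1 atm) above the separated molecules at ωB97M-V/def2-TZVP//B3LYP-D3(BJ)/def2-SVP in the gas phase proved 1.6 kcal/mol too low, which counts as a hit.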